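What can be read off the drawing before any calculation? The reaction of the trifluoroacetyl member stands as `Fc1ccc([N:6]=[N+:1]=[N-:9])cc1.O=C(C(F)(F)F)[CH:4]=[CH2:3]>>O=C(C(F)(F)F)[C@@H:4]1[N:6](c2ccc(F)cc2)[N:1]=[N:9][CH2:3]1`. The azide `[N-:9]=[N+:1]=[N:6]c1ccc(F)cc1` carries its fluorophenyl ring on N6, N1 is the central nitrogen, and N9 is the terminal one. The azide is the same in both members. In the alkene `[CH2:3]=[CH:4]C(=O)C(F)(F)F`, C3 is a methylene end and C4 bears the trifluoroacetyl group. The alkene of the methyl member, `[CH2:3]=[CH:4]C`, has a methyl group in that same place. Two bonds form, N6-C4 and N9-C3, and they close a five-membered ring. The changed group sits on C4, an atom that gains a bond.

What would one expect of that change? The forecaster mistook N9 for the nucleophilic end, which in an azide is the substituted nitrogen, here N6. It expected the carbonyl and the trifluoromethyl group to make C3 strongly electrophilic and, on that mistaken premise, a good match for N9. The methyl group should offer no such match with the azide. The forecaster concluded that the trifluoroacetyl member would have the lower barrier. The forecaster judged that this electronic activation would drive almost the entire difference. The forecaster also guessed the size of the gap between the two barriers.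

Here the level is ωB97M-V/def2-TZVP//B3LYP-D3(BJ)/def2-SVP in the gas phase, energies are told in electronic energy and a barrier is measured from the separated molecules, save where something else is named. On the order of the two barriers, the blind forecast that the trifluoroacetyl member would have the lower barrier holds: the barrier in electronic energy above the separated molecules at ωB97M-V/def2-TZVP//B3LYP-D3(BJ)/def2-SVP in the gas phase for the methyl member, 19.0 kcal/mol, is higher than that for the trifluoroacetyl member, 16.3 kcal/mol. The blind forecast of 6.0 kcal/mol for the gap by which the trifluoroacetyl member would lie below the other, both barriers taken in electronic energy above the separated molecules at ωB97M-V/def2-TZVP//B3LYP-D3(BJ)/def2-SVP in the gas phase, came out 3.3 kcal/mol too large.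

What has the change on C4 done to the barrier? The barrier in electronic energy above the separated molecules at ωB97M-V/def2-TZVP//B3LYP-D3(BJ)/def2-SVP in the gas phase of the trifluoroacetyl member lies 2.7 kcal/mol below that of the methyl member.

Two numbers do not yet say what happens to the bonds. How far has each bond come at the transition state, and by what measure? The bond orders are of Wiberg's kind, in the IAO basis, at B3LYP-D3(BJ)/def2-SVP. Where on the path does that point lie? The transition state is early in both members.

The group stands on C4. The bond to ask about there is N6-C4, with the mean of the two forming bonds beside it. The two members are about the same in the mean share of their change in bond order that the two forming bonds have made and the share of its change in bond order that N6-C4 has made, all at the transition state.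

The other forming bond is N9-C3, at the methylene end. How far has it come in each member? The share of its change in bond order that N9-C3 has made at the transition state of the trifluoroacetyl member, 48%, is larger than that at the transition state of the methyl member, 39%. And within the trifluoroacetyl member, how do its two forming bonds stand against each other? At the transition state of the trifluoroacetyl member, N9-C3 is further along than N6-C4. How evenly do the two bonds change in each member? The synchronicity at the transition state of the methyl member, 0.87, is larger than that at the transition state of the trifluoroacetyl member, 0.75.

Where does each step end once the ring is closed? The reaction energy in electronic energy between the separate, relaxed molecules of the two sides at ωB97M-V/def2-TZVP//B3LYP-D3(BJ)/def2-SVP in the gas phase for the methyl member, -30.9 kcal/mol, is lower than that for the trifluoroacetyl member, -26.4 kcal/mol.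

And at the level of the geometries themselves, what do the barriers come to? The barrier in electronic energy above the separated molecules at B3LYP-D3(BJ)/def2-SVP in the gas phase for the trifluoroacetyl member, 9.0 kcal/mol, is lower than that for the methyl member, 12.7 kcal/mol.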